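Start with what sits around the reacting atoms in `[H]/[N:7]=[C:3](N)\[C:4](O)=[CH:5]/C`. N7 is an imine nitrogen that carries one hydrogen and is double-bonded to C3. C3 also bears an amino group. Next along the chain comes C4, which holds a hydroxy group and is double-bonded to C5. C5 carries a hydrogen and a methyl group. N7 and C5 are thus the two ends of a chain of four atoms with two double bonds in it.

The product is `C[CH:5]1[NH:7][C:3](N)=[C:4]1O`. C5-N7 forms, and this closes a ring of four atoms. C4-C5 drops to a single bond. C3-N7 drops to a single bond. C4-C3 rises to a double bond. No hydrogen changes its place, and the amino, hydroxy and methyl groups stay where they were.

What would one expect from the drawings alone? The forecaster reasoned that the small ring with a double bond inside it should be costly to make, so that the step should run against the energy. It reasoned that the transition state of such a closure should come late, with the ring close to made. The forecaster thought that the amino and hydroxy groups would stabilise the open chain and would, if anything, push the barrier up. The methyl group was expected to add only a small cost. The forecaster argued that the shift of electrons should go through as a whole, so that no hidden intermediate should appear on the way. A tall barrier was what it guessed.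

Now along the path. On conventions, what follows is electronic energy at B3LYP-D3(BJ)/def2-SVP in the gas phase wherever nothing else is named, with each barrier counted from the minimum at the reactant end of the path. Also, the bond orders are of Wiberg's kind, in the IAO basis and the charges are IAO charges.

The thing to watch is the gap between the two chain ends, C5 and N7. The calculation finds that at 26% of the stretch of the path in which the bonds change the electronic energy at B3LYP-D3(BJ)/def2-SVP in the gas phase is 45.4 kcal/mol above the minimum at the reactant end of the path, with C5-N7 at 2.38 Å (bond order 0.18).

How does that same contact look at the top of the profile? There the calculation finds that at 59% of that stretch the energy is 62.6 kcal/mol, with C5-N7 at 2.10 Å (bond order 0.59). On where the saddle point sits: the blind forecast that the transition state would be late holds: judged by how far the bond changes have come, the transition state is late.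

Is there any resting place between the open chain and the ring? On the form of the profile: the forecast that the path would run in one stage holds: the path runs in one stage.

That leaves the height. The calculation gives a barrier of 62.6 kcal/mol in electronic energy above the minimum at the reactant end of the path at B3LYP-D3(BJ)/def2-SVP in the gas phase. A single-point check on the same geometries gives a barrier of 63.1 kcal/mol in electronic energy above the minimum at the reactant end of the path at ωB97M-V/def2-TZVP//B3LYP-D3(BJ)/def2-SVP in the gas phase. On the height of the climb: the blind forecast of 41.0 kcal/mol for the barrier in electronic energy above the minimum at the reactant end of the path at B3LYP-D3(BJ)/def2-SVP in the gas phase came out 21.6 kcal/mol too low.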